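`C/[N:1]=[N+:2](\C)[N-:6]C(=O)C(F)(F)F.C[C:8](CC#N)=[CH2:5]>>C[N:1]1[N:2](C)[N:6](C(=O)C(F)(F)F)[C@@:8](C)(CC#N)[CH2:5]1`

`C/[N:1]=[N+:2](\C)[N-:6]C(=O)C(F)(F)F.CO[C:8](C)=[CH2:5]>>CO[C@@:8]1(C)[N:6](C(=O)C(F)(F)F)[N:2](C)[N:1](C)[CH2:5]1`

The two reactions shown share their class: either one, taken from left to right as drawn, is a 1,3-dipolar cycloaddition of an azimine to an alkene.

The same three-nitrogen partner stands on the left of both reactions, in the cyanomethyl member and in the methoxy member alike. It is a chain of N1, N2 and N6, with a methyl group on N1 and another on N2. N2 carries the formal plus charge, N6 carries the formal minus charge and the trifluoroacetyl group, and N1-N2 is drawn as a double bond. Beside this partner on the left stands an alkene: a methylene end, C5, double-bonded to C8, and C8 bears a methyl group. On the right of each reaction stands one molecule, a five-membered ring closed through N1, N2, N6, C8 and C5. Two bonds form, N1-C5 and N6-C8. N1-N2 drops to a single bond, C5-C8 drops to a single bond, and the formal charges on N2 and N6 are gone from the drawing. No link between two atoms is lost outright. The one changed group is the other substituent on C8. In the cyanomethyl member it is a methylene carrying a cyano group; in the methoxy member it is a methoxy group, joined through its oxygen. On the left that group sits directly on C8, an alkene carbon and an atom whose bonds change. On the right the same group sits on C8, now a ring carbon bonded to N6 and C5.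

For both members the reaction energy is taken between the separate, relaxed molecules of the two sides, right-hand side less left-hand side; lower means more negative or less positive, and a lower member is named only where the two differ by more than 1.0 kcal/mol; what is compared throughout is the electronic reaction energy at B3LYP-D3(BJ)/def2-SVP; reactants and products keep their gas-phase structures, and the solvent model is applied to these in a single-point calculation.

In the gas phase the cyanomethyl member shows a reaction energy of -46.5 kcal/mol, the methoxy member one of -43.1 kcal/mol; the cyanomethyl member's reaction energy is the lower of the two, by 3.4 kcal/mol.

The cyanomethyl member's reaction energy in a conductor-like polarizable continuum model of toluene amounts to -42.2 kcal/mol, the methoxy member's to -38.6 kcal/mol; the cyanomethyl member's reaction energy is the lower of the two, by 3.6 kcal/mol.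

Run the methoxy member's reaction forwards and the cyanomethyl member's backwards, on paper: the energy of that exchange is the methoxy member's reaction energy less the cyanomethyl member's.

As the medium changes, the cyanomethyl member's reaction energy shifts by +4.3 kcal/mol, the methoxy member's by +4.5 kcal/mol; with its sign, the difference is +3.4 kcal/mol before and +3.6 kcal/mol after the change, 0.2 kcal/mol apart.

For this class the count runs over 289 pairs, which draw on 214 reactions: this change of medium shifts a reaction energy by 3.3 kcal/mol and the difference within a pair by 0.5 kcal/mol, median sizes; in eight pairs out of ten the difference changes by at most 0.9 kcal/mol; ranking is possible in the gas phase for 224 pairs: in the conductor-like model of toluene the ranking comes out the same in 207, opposite in none, too close to call in 17; this pair was itself counted.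

On a further pair from this class, the difference in the gas phase is kept as the estimate in the conductor-like model of toluene, with 0.9 kcal/mol either way covering eight cases out of ten; the ranking is kept in 207 of 224 ranked pairs; one reaction energy alone shifts by 3.3 kcal/mol in the median, at least double the 0.5 kcal/mol of a difference; agreement between the two settings is counted; the accuracy of the continuum model is a separate matter.

Held against that rule, this pair's difference changes by 0.2 kcal/mol, within the rule's 0.9 kcal/mol; in the gas phase as in the conductor-like model of toluene, the lower reaction energy belongs to the cyanomethyl member.

How often such an estimate holds was counted on some computed cases of the class; for further cases it may hold less often.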